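`c1ccc(CC[C@@:9]2([Cl:6])[N:8]=[N:7]2)cc1`

The molecule holds a three-membered ring of one carbon atom and two nitrogen atoms. That carbon is C9, and the two nitrogen atoms are N7 and N8, joined to each other by a double bond and carrying no other group. Outside the ring, C9 bears the chlorine Cl6 and a chain of two methylene groups that ends in a phenyl ring. The chain stands between C9 and the phenyl ring, so the phenyl ring is bonded to no reacting atom. C9 has four neighbours on the left of the drawing and carries no hydrogen.

The reaction as drawn is `c1ccc(CC[C@@:9]2([Cl:6])[N:8]=[N:7]2)cc1>>c1ccc(CC[C:9][Cl:6])cc1.[N:8]#[N:7]`.

The step drawn here, read from left to right, is a loss of dinitrogen from a diazirine to a carbene.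

The bonds C9-N8 and C9-N7 break in the drawing. N7 and N8 leave as `N#N`, drawn with a triple bond between them. On the other side stands `[Cl:6][C:9]CCc1ccccc1`, in which C9 has two neighbours, Cl6 and the chain.

Throughout, energies are given in electronic energy at B3LYP-D3(BJ)/def2-SVP in the gas phase, unless something else is named, and a barrier is counted from the minimum at the reactant end of the path. Likewise, the charges are IAO charges and the bond orders are of Wiberg's kind, in the IAO basis. Where do C9-N8 and C9-N7 stand at the start of the stretch? In the calculation, at 1% of the stretch of the path in which the bonds change the electronic energy at B3LYP-D3(BJ)/def2-SVP in the gas phase is 15.5 kcal/mol above the minimum at the reactant end of the path, with C9-N8 at 1.51 Å (bond order 0.94), C9-N7 at 1.63 Å (0.88).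

N7 and N8 are bonded to each other on both sides of the drawing. Where does the transition state lie? On the computed path, the transition state comes at 33% of the stretch of the path in which the bonds change.

How far have the two breaking bonds come at that transition state? The calculation has it that the two breaking bonds have made 41% of their change in bond order at the transition state, on average: by that measure (under 40% early, over 60% late) it is central; where it lies on the way, in per cent of the stretch, is another measure.

How high is the barrier to loss of the ring nitrogen atoms from C9? The calculation finds a 35.6 kcal/mol barrier in electronic energy above the minimum at the reactant end of the path at B3LYP-D3(BJ)/def2-SVP in the gas phase. Beside it stands a 35.8 kcal/mol barrier in electronic energy above the minimum at the reactant end of the path at ωB97M-V/def2-TZVP//B3LYP-D3(BJ)/def2-SVP in the gas phase.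

What are the lengths and orders of C9-N8 and C9-N7 at the top of the path? In the optimised structure, at 33% of the stretch of the path in which the bonds change the electronic energy at B3LYP-D3(BJ)/def2-SVP in the gas phase is 35.6 kcal/mol above the minimum at the reactant end of the path, with C9-N8 at 1.77 Å (bond order 0.63), C9-N7 at 2.06 Å (0.51).

At 33% of that stretch the path is not yet at its end: the energy there lies 23.5 kcal/mol above the minimum at the product end of the path. The whole step carries a reaction energy of 12.1 kcal/mol in electronic energy between the minima at the two ends of the path at B3LYP-D3(BJ)/def2-SVP in the gas phase.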